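`CC(=O)[N-:2]/[N+:8](C)=[N:6]/C.N#CC[C:4]#[CH:9]>>CC(=O)[N:2]1[N:8](C)[N:6](C)[C:4](CC#N)=[CH:9]1`

`C/[N:6]=[N+:8](\C)[N-:2]C(=O)C(F)(F)F.N#CC[C:4]#[CH:9]>>C[N:6]1[N:8](C)[N:2](C(=O)C(F)(F)F)[CH:9]=[C:4]1CC#N`

One class holds both reactions shown: taken from left to right as drawn, either one is a 1,3-dipolar cycloaddition of an azimine to an alkyne.

The acetyl member and the trifluoroacetyl member share their alkyne partner, `[CH:9]#[C:4]CC#N`, whose triple bond joins C4 and C9; C9 bears the hydrogen and C4 the cyanomethyl group. The left-hand side of each reaction adds an azimine, an open chain of three nitrogens, N6, N8 and N2, with a methyl group on N6 and another on N8. N8 carries a formal positive charge and N2 a formal negative charge. The right-hand side of each reaction is a single molecule, a five-membered ring of N2, N8, N6, C4 and C9, with neither formal charge left. Two bonds form: N6-C4 and N2-C9. None breaks as drawn: N6-N8 drops to a single bond, and C4-C9, triple on the left, is a double bond in the ring. The one group that is changed stands on N2: an acetyl group in the acetyl member, `C/[N:6]=[N+:8](\C)[N-:2]C(C)=O`, and a trifluoroacetyl group in the trifluoroacetyl member, `C/[N:6]=[N+:8](\C)[N-:2]C(=O)C(F)(F)F`. On both sides of each reaction its carbonyl carbon is bonded to N2, an atom of the new bond N2-C9. Three fluorines take the place of the three hydrogens of the acetyl group's methyl carbon, and that carbon lies two bonds from N2.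

Reactants and products keep the structures optimised at B3LYP-D3(BJ)/def2-SVP, at whichever level their energy is computed; a difference of 1.0 kcal/mol or less is too close to call; above that, the lower reaction energy is the more negative or less positive one; only the level changes; the reaction energies stay electronic and in the gas phase; either member's reaction energy is a difference between the separate, relaxed molecules of the two sides: right-hand side less left-hand side.

The acetyl member has a reaction energy of -69.3 kcal/mol at B3LYP-D3(BJ)/def2-SVP, the trifluoroacetyl member one of -65.7 kcal/mol; the two differ by 3.6 kcal/mol, with the acetyl member the lower.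

At B3LYP-D3(BJ)/def2-TZVP the acetyl member shows a reaction energy of -59.8 kcal/mol, the trifluoroacetyl member one of -55.7 kcal/mol: the acetyl member is lower in reaction energy by 4.1 kcal/mol.

On paper, the trifluoroacetyl member's reaction forwards and the acetyl member's backwards add up to an exchange, whose energy is the trifluoroacetyl member's reaction energy less the acetyl member's.

Between B3LYP-D3(BJ)/def2-SVP and B3LYP-D3(BJ)/def2-TZVP the shifts in reaction energy are +9.5 kcal/mol for the acetyl member, +10.0 kcal/mol for the trifluoroacetyl member: the difference goes from +3.6 kcal/mol to +4.1 kcal/mol, a change of 0.5 kcal/mol.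

Within the class (590 counted pairs from 390 reactions), signs aside, the median is 9.5 kcal/mol for a reaction energy's shift and 1.1 kcal/mol for a difference's change, and 1.8 kcal/mol bounds the change in eight pairs out of ten; 463 pairs can be ranked at B3LYP-D3(BJ)/def2-SVP, and at B3LYP-D3(BJ)/def2-TZVP the ranking is unchanged in 425, reversed in none and lost, as too close, in 38; this pair is one of the pairs counted for the class.

For a pair of the class that was not counted, the difference at B3LYP-D3(BJ)/def2-SVP serves as the estimate at B3LYP-D3(BJ)/def2-TZVP, to within 1.8 kcal/mol eight times out of ten; of the 463 ranked pairs the ranking survives in 425; a difference changes by 1.1 kcal/mol in the median, a reaction energy on its own shifts by 9.5 kcal/mol: at least twice as much; the accuracy of either level is not what these counts test.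

This pair: a change of 0.5 kcal/mol in the difference, within the 1.8 kcal/mol that covers eight pairs in ten; and the acetyl member keeps the lower reaction energy from B3LYP-D3(BJ)/def2-SVP to B3LYP-D3(BJ)/def2-TZVP.

How often such an estimate holds was counted on some computed cases of the class; for further cases it may hold less often.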